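In `N#Cc1ccc([N:6]=[N+:3]=[N-:7])cc1.C[C:9]#[C:2]CO>>C[c:9]1[n:6](-c2ccc(C#N)cc2)[n:3][n:7][c:2]1CO`, N6 of the azide carries a benzene ring with a cyano group para to it, and N7 is the terminal nitrogen beyond the central N3. On the alkyne, C9 carries a methyl group and C2 carries a hydroxymethyl group. Two new bonds form, N6-C9 and N7-C2. The product ring has five atoms, three of them nitrogen. N6 keeps the aryl group and stands next to C9 with its methyl group, while N7 stands next to C2 with its hydroxymethyl group. As drawn, from left to right, this step is a 1,3-dipolar cycloaddition of an azide to an alkyne.

From these structures one would expect both partners to be relatively unreactive. The forecaster reasoned that the internal alkyne would have a large gap between its frontier orbitals and no strong push or pull. It reasoned that the distortion of alkyne and azide would then be the main cost. The para cyano group should lower the acceptor orbital of the azide somewhat. That effect should stay moderate across the aryl ring. The forecaster concluded that the barrier would lie well above those of activated partners. The forecaster reasoned that trading two pi bonds for two sigma bonds in a new ring would release much energy. The loss of the azide's own stabilisation should offset part of that gain.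

To put numbers on the step, energies are given in electronic energy at ωB97M-V/def2-TZVP//B3LYP-D3(BJ)/def2-SVP in the gas phase and a barrier is counted from the separated molecules, unless something else is named. The calculation gives a 19.2 kcal/mol barrier above the separated molecules, in electronic energy at ωB97M-V/def2-TZVP//B3LYP-D3(BJ)/def2-SVP in the gas phase. The blind forecast of 28.5 kcal/mol for the barrier in electronic energy above the separated molecules at ωB97M-V/def2-TZVP//B3LYP-D3(BJ)/def2-SVP in the gas phase proved 9.3 kcal/mol too high. With zero-point energy the saddle point stands at a 20.2 kcal/mol barrier above the separated molecules, in electronic energy with zero-point energy at ωB97M-V/def2-TZVP//B3LYP-D3(BJ)/def2-SVP in the gas phase. Enthalpy comes next, with a 19.6 kcal/mol barrier above the separated molecules, in enthalpy at ωB97M-V/def2-TZVP//B3LYP-D3(BJ)/def2-SVP in the gas phase. The harmonic free energy brings a 33.4 kcal/mol barrier above the separated molecules, in free energy (harmonic, 1 atm) at ωB97M-V/def2-TZVP//B3LYP-D3(BJ)/def2-SVP in the gas phase. With the low modes treated after Grimme, the count stands at a 34.1 kcal/mol barrier above the separated molecules, in free energy (low modes after Grimme, 1 atm) at ωB97M-V/def2-TZVP//B3LYP-D3(BJ)/def2-SVP in the gas phase. The standard state of a free energy for dissolved molecules is a fixed reference concentration in place of a fixed reference pressure. On that standard state the harmonic treatment gives a 31.5 kcal/mol barrier above the separated molecules, in free energy (harmonic, 1 M) at ωB97M-V/def2-TZVP//B3LYP-D3(BJ)/def2-SVP in the gas phase. The treatment after Grimme then stands at a 32.2 kcal/mol barrier above the separated molecules, in free energy (low modes after Grimme, 1 M) at ωB97M-V/def2-TZVP//B3LYP-D3(BJ)/def2-SVP in the gas phase.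

The count can also start from the complex that the two partners form, the minimum at the reactant end of the path. From that zero the saddle point has a 25.0 kcal/mol barrier above the complex of the two partners, in electronic energy at ωB97M-V/def2-TZVP//B3LYP-D3(BJ)/def2-SVP in the gas phase. In free energy the same zero carries a 26.0 kcal/mol barrier above the complex of the two partners, in free energy (low modes after Grimme, 1 atm) at ωB97M-V/def2-TZVP//B3LYP-D3(BJ)/def2-SVP in the gas phase. Counted from the complex of the two partners the barrier in electronic energy at B3LYP-D3(BJ)/def2-SVP in the gas phase is 8.6 kcal/mol higher than counted from the separated molecules. The depth of the complex is no sharp number here: in a double-zeta basis close partners borrow each other's basis functions, and that lowers both the complex and the transition state by a few kcal/mol against the separated molecules.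

The path closes with a reaction energy that comes to -64.6 kcal/mol between the minima at the two ends of the path, in electronic energy at ωB97M-V/def2-TZVP//B3LYP-D3(BJ)/def2-SVP in the gas phase. The two minima also show a reaction energy that comes to -60.9 kcal/mol between the minima at the two ends of the path, in electronic energy at B3LYP-D3(BJ)/def2-SVP in the gas phase. The two sides have a reaction energy that comes to -70.9 kcal/mol between the separate, relaxed molecules of the two sides, in electronic energy at ωB97M-V/def2-TZVP//B3LYP-D3(BJ)/def2-SVP in the gas phase. The blind forecast of -55.0 kcal/mol for the reaction energy in electronic energy between the separate, relaxed molecules of the two sides at ωB97M-V/def2-TZVP//B3LYP-D3(BJ)/def2-SVP in the gas phase proved 15.9 kcal/mol too high.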